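Question: how high is the barrier of the rearrangement `C[O:8][CH2:9][C:3](C)(N)[CH2:5]O>>C[O:8][C:3](C)(N)[CH2:9][CH2:5]O` when it is estimated from its class alone, and where does that estimate stand beside the calculation?

Answer. Begin with the bonds. In the reactant `C[O:8][CH2:9][C:3](C)(N)[CH2:5]O`, C3 is a carbon with four carbon or nitrogen neighbours: a methyl group, an amino group, the methylene C5 that bears the hydroxyl group, and the methylene C9 that bears the methoxy oxygen O8. In the product `C[O:8][C:3](C)(N)[CH2:9][CH2:5]O`, O8 is bonded to C3 directly, and C9 stands between C3 and C5. Reading one drawing against the other gives four changes. C9-C5 forms. C3-O8 forms. C3-C5 breaks. C9-O8 breaks. The link between C3 and C9 is drawn on both sides and stays. The four reacting atoms C3, C5, C9 and O8 close a ring of four atoms at the transition state. Which other reactions change the same bonds?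

The members of the class share this much: C9-C5 and C3-O8 form, and C3-C5 and C9-O8 break, from one reactant molecule, in the RGD1 data set, computed anew at B3LYP-D3(BJ)/def2-SVP. Nothing else is shared by rule. The numbers of the class are counted over the 57 reactions of this class from the RGD1 data set that we have computed anew, each with a path of our own that joins its two ends.

How high do the barriers of that collection lie? A convention comes before the numbers: energies are given in electronic energy at ωB97M-V/def2-TZVP//B3LYP-D3(BJ)/def2-SVP in the gas phase, unless something else is named, and a barrier is counted from the minimum at the reactant end of the path. The anchor is a median barrier of the class of 86.7 kcal/mol in electronic energy above the minimum at the reactant end of the path. The spread around it is marked at one end by a 10th-percentile barrier of the class of 81.9 kcal/mol. At the other end stands a 90th-percentile barrier of the class of 93.4 kcal/mol. The median is a place to start from; it is not this reaction's barrier.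

What does the card say for this reaction, and how far off was it? Here the class card's estimate of 86.6 kcal/mol for the barrier in electronic energy above the minimum at the reactant end of the path at ωB97M-V/def2-TZVP//B3LYP-D3(BJ)/def2-SVP in the gas phase, made without this reaction, came out 5.5 kcal/mol too low. How good is such an estimate over the whole count? The test of the card yields a mean absolute error of 4.1 kcal/mol for the card's own estimate of the barrier in electronic energy (the median of the other members), each member left out in turn.

Now the case itself. For this rearrangement the located saddle point corresponds to a barrier of 92.1 kcal/mol in electronic energy above the minimum at the reactant end of the path at ωB97M-V/def2-TZVP//B3LYP-D3(BJ)/def2-SVP in the gas phase. And between the two ends of the path? The two minima are separated by a reaction energy of -4.0 kcal/mol in electronic energy between the minima at the two ends of the path at ωB97M-V/def2-TZVP//B3LYP-D3(BJ)/def2-SVP in the gas phase.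

The lengths come at the end. How far apart are the reacting atoms in the four-atom ring? For the collection, the carbon-carbon pairs show a median C9-C5 length of 2.15 Å at the transition states of the class and a median C3-C5 length of 2.23 Å. For the new carbon-carbon bond, the class card's estimate of 2.16 Å for C9-C5 at the transition state, made without this reaction, came out 0.10 Å too long. For the carbon-oxygen bond that is given up, the class card's estimate of 2.18 Å for C9-O8 at the transition state, made without this reaction, came out 0.12 Å too long. For the remaining two, the class card's estimate of 2.39 Å for C3-O8 at the transition state, made without this reaction, came out 0.04 Å too long, and the class card's estimate of 2.23 Å for C3-C5 at the transition state, made without this reaction, came out 0.02 Å too short. The optimised saddle point of this reaction has lengths of 2.06 Å for C9-C5 and 2.35 Å for C3-O8 and 2.25 Å for C3-C5 and 2.06 Å for C9-O8 at the transition state.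

How far has each bond come at that point? On the scale used, the bond orders are of Wiberg's kind, in the IAO basis, at B3LYP-D3(BJ)/def2-SVP. Between the two bonds that are given up, C9-O8 and C3-C5 are about equally far along at the transition state. Set against the new carbon-carbon bond, C3-C5 is further along than C9-C5 at the transition state, and at the transition state, C9-O8 is further along than C9-C5. Set against the new carbon-oxygen bond, at the transition state, C3-C5 is further along than C3-O8, and at the transition state, C3-O8 is less advanced than C9-O8. As for its place along the path, this is a central transition state.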